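What happens along the path of `C1CC[S:1]C1.[CH3:5][Br:8]>>C1CC[S+:1]([CH3:5])C1.[Br-:8]`, which bonds change, and how high is the barrier?

The drawn structures give the start. The sulfide is a saturated ring of five atoms, four carbons and one sulfur. S1 carries a methylene group on each side and no other substituent. C5 is a methyl carbon, with three hydrogens and Br8 on it. The partners are neutral as drawn; the products are a cation with a formal positive charge on S1 and the bromide anion Br8. S1-C5 forms and C5-Br8 breaks. The step drawn here, read from left to right, is a bimolecular alkylation of a sulfide by an alkyl halide to a sulfonium salt.

From the structures alone, one would expect the ring to leave the lone pairs of S1 exposed. Backside approach at the methyl carbon should be unobstructed, and bromide should leave readily. The forecaster reasoned that bond making and bond breaking would be strongly coupled, with neither leading the other. It expected the two bonds to change together. The forecaster reasoned that ionic products from neutral partners would make the step somewhat downhill, and that the transition state would therefore lie central on the path. It expected a single transition state, one continuous transfer of the methyl group and no intermediate. The forecaster judged the barrier from a soft sulfur nucleophile on a methyl carbon, counted from a preorganised complex of the partners.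

Now the path itself. For the energies, barriers are counted from the complex of the two partners; unless something else is named they are given in electronic energy, in a conductor-like polarizable continuum model of acetonitrile, at B3LYP-D3(BJ)/ma-def2-SVP (with p functions on hydrogen); the geometries were optimised in that medium too. For the bonds, the bond orders are of Wiberg's kind, in the IAO basis. The atoms to watch are S1, C5 and Br8. In the calculation, 25% into the stretch of the path in which the bonds change, the electronic energy at B3LYP-D3(BJ)/ma-def2-SVP (with p functions on hydrogen) in a conductor-like polarizable continuum model of acetonitrile stands at 8.8 kcal/mol above the complex of the two partners; S1-C5 is 2.67 Å long (bond order 0.18), C5-Br8 is 2.24 Å long (0.76).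

Where does the transition state lie? The transition state lies at 46% of the stretch of the path in which the bonds change. On its position by the bond changes, the blind forecast that the transition state would be central holds: judged by how far the bond changes have come at the transition state, 45% on average (under 40% early, over 60% late), the transition state is central; the per cent of the stretch says where it lies on the way, which is another measure.

How high is the climb to it? The calculation gives a barrier in electronic energy above the complex of the two partners at ωB97M-V/def2-TZVP//B3LYP-D3(BJ)/ma-def2-SVP (with p functions on hydrogen) in a conductor-like polarizable continuum model of acetonitrile that comes to 17.6 kcal/mol. On the path itself the computed climb is a barrier in electronic energy above the complex of the two partners at B3LYP-D3(BJ)/ma-def2-SVP (with p functions on hydrogen) in a conductor-like polarizable continuum model of acetonitrile that comes to 12.1 kcal/mol. The blind forecast of 18.0 kcal/mol for the barrier in electronic energy above the complex of the two partners at B3LYP-D3(BJ)/ma-def2-SVP (with p functions on hydrogen) in a conductor-like polarizable continuum model of acetonitrile lies 5.9 kcal/mol over the calculated value.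

Do the two bonds change together or one after the other? S1-C5 reaches half of its change at 53% of the stretch of the path in which the bonds change, and C5-Br8 reaches half of its change at 47% of that stretch. The blind forecast that the two bonds would change together along the path has the numbers leaning slightly against it: they put C5-Br8 ahead of S1-C5, though not by enough on every measure for a firm call.

Now look again at S1-C5 and C5-Br8. Along the computed path, 95% into the stretch of the path in which the bonds change, the electronic energy at B3LYP-D3(BJ)/ma-def2-SVP (with p functions on hydrogen) in a conductor-like polarizable continuum model of acetonitrile stands at 4.3 kcal/mol below the complex of the two partners; S1-C5 is 1.93 Å long (bond order 0.91), C5-Br8 is 2.90 Å long (0.07). At 95% of that stretch the path is not yet at its end: the energy there lies 6.4 kcal/mol above the minimum at the product end of the path. The calculation finds a -10.7 kcal/mol reaction energy in electronic energy between the minima at the two ends of the path at B3LYP-D3(BJ)/ma-def2-SVP (with p functions on hydrogen) in a conductor-like polarizable continuum model of acetonitrile. The blind forecast that the path would run in one stage holds: the path runs in one stage.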